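Study notes: one saddle point, several barriers.

Two bonds to track in `COCC(COC)[S@H+:6][Si-:5](C)C>>COCC(COC)[S:6][SiH:5](C)C`: Si5-H6 forms and S6-H6 breaks. Reading the drawing, S6 carries a formal positive charge and three neighbours: H6, Si5 and a carbon bearing two methoxymethyl arms. Si5 carries a formal negative charge and three neighbours: S6 and two methyl groups. On the right side of the arrow both formal charges are gone, the former H6 sits on Si5, and S6 keeps its carbon and Si5.

As drawn, from left to right, this step is a shift of a hydrogen from sulfur to silicon in the Lewis adduct of a silylene with a single thiol molecule, the second half of the insertion into the S-H bond, computed in the gas phase.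

Questions to keep in view: How high is the saddle point for carrying H6 across? How far does that number move from one kind of energy to the next? What do other levels do to it on the same geometries? What does a continuum medium do to it?

For the baseline, here the level is ωB97M-V/def2-TZVP//B3LYP-D3(BJ)/def2-SVP in the gas phase, energies are told in electronic energy and a barrier is measured from the reactant at its lowest located minimum, save where something else is named. Carrying H6 across costs a 17.0 kcal/mol barrier above the reactant at its lowest located minimum, in electronic energy at ωB97M-V/def2-TZVP//B3LYP-D3(BJ)/def2-SVP in the gas phase.

Now the ladder of energy kinds, one rung at a time. The next rung is a 14.8 kcal/mol barrier above the reactant at its lowest located minimum, in electronic energy with zero-point energy at ωB97M-V/def2-TZVP//B3LYP-D3(BJ)/def2-SVP in the gas phase. The enthalpy of activation is the enthalpy difference between the saddle point and the reactant, which means the electronic difference plus the zero-point and thermal corrections at a chosen temperature. For this step the calculation has a 14.6 kcal/mol barrier above the reactant at its lowest located minimum, in enthalpy at ωB97M-V/def2-TZVP//B3LYP-D3(BJ)/def2-SVP in the gas phase. On to free energy, where the harmonic treatment gives a 14.8 kcal/mol barrier above the reactant at its lowest located minimum, in free energy (harmonic, 1 atm) at ωB97M-V/def2-TZVP//B3LYP-D3(BJ)/def2-SVP in the gas phase. With the low modes handled after Grimme, the saddle point sits at a 14.7 kcal/mol barrier above the reactant at its lowest located minimum, in free energy (low modes after Grimme, 1 atm) at ωB97M-V/def2-TZVP//B3LYP-D3(BJ)/def2-SVP in the gas phase. Then the standard state, harmonic case: the step has a 14.8 kcal/mol barrier above the reactant at its lowest located minimum, in free energy (harmonic, 1 M) at ωB97M-V/def2-TZVP//B3LYP-D3(BJ)/def2-SVP in the gas phase. The Grimme case comes to a 14.7 kcal/mol barrier above the reactant at its lowest located minimum, in free energy (low modes after Grimme, 1 M) at ωB97M-V/def2-TZVP//B3LYP-D3(BJ)/def2-SVP in the gas phase. One entry to keep for later: going from electronic energy to free energy (low modes after Grimme, 1 atm) at B3LYP-D3(BJ)/def2-SVP in the gas phase lowers the barrier, counted from the reactant at its lowest located minimum, by 2.3 kcal/mol.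

Next, keep the structures fixed and change only the method of the energy evaluation. The barrier in electronic energy above the reactant at its lowest located minimum in the gas phase, always with the saddle point and the minima on both sides as optimised at B3LYP-D3(BJ)/def2-SVP, comes to 13.6 kcal/mol at B3LYP-D3(BJ)/def2-SVP, 13.8 kcal/mol at B3LYP-D3(BJ)/def2-TZVP, 14.9 kcal/mol at ωB97X-D/def2-SVP and 17.0 kcal/mol at ωB97M-V/def2-TZVP. Each of the other two, set against the reference, goes in the notes as well. With B3LYP-D3(BJ)/def2-SVP as the reference, B3LYP-D3(BJ)/def2-TZVP//B3LYP-D3(BJ)/def2-SVP moves the barrier, counted from the reactant at its lowest located minimum, by no more than 0.2 kcal/mol, in electronic energy in the gas phase: the two values count as about the same. With B3LYP-D3(BJ)/def2-SVP as the reference, ωB97X-D/def2-SVP//B3LYP-D3(BJ)/def2-SVP gives a barrier, counted from the reactant at its lowest located minimum, that is 1.3 kcal/mol higher, in electronic energy in the gas phase.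

Last come the continuum models, taken in pairs. Going from the gas phase to a conductor-like polarizable continuum model of toluene at B3LYP-D3(BJ)/def2-SVP, in electronic energy, moves the barrier, counted from the reactant at its lowest located minimum, by 0.6 kcal/mol: the two values count as about the same; going from the gas phase to the SMD (solvation model based on density) continuum model of toluene at B3LYP-D3(BJ)/def2-SVP, in electronic energy, moves the barrier, counted from the reactant at its lowest located minimum, by 0.5 kcal/mol: the two values count as about the same. The other pair is this: going from the gas phase to a conductor-like polarizable continuum model of acetonitrile at B3LYP-D3(BJ)/def2-SVP, in electronic energy, raises the barrier, counted from the reactant at its lowest located minimum, by 1.1 kcal/mol; going from the gas phase to the SMD (solvation model based on density) continuum model of acetonitrile at B3LYP-D3(BJ)/def2-SVP, in electronic energy, raises the barrier, counted from the reactant at its lowest located minimum, by 1.1 kcal/mol.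

Where does the step lead? The path ends with a -51.2 kcal/mol reaction energy between the minima at the two ends of the path, in electronic energy at B3LYP-D3(BJ)/def2-SVP in the gas phase. It also has a -53.5 kcal/mol reaction energy between the minima at the two ends of the path, in electronic energy at ωB97M-V/def2-TZVP//B3LYP-D3(BJ)/def2-SVP in the gas phase.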